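I start with the drawing: `Br[C:6](=[CH2:7])[CH:2]=[O:8].C[C:1](c1ccc(F)cc1)=[CH2:5]>>C[C@@:1]1(c2ccc(F)cc2)[CH2:7][C:6](Br)=[CH:2][O:8][CH2:5]1`. C6 carries the bromine and sits next to C2, the carbonyl carbon, which is double-bonded to O8. C7 is a methylene end, double-bonded to C6. In the other partner, C1 carries a methyl group and a para-fluorophenyl ring. C5 is a methylene end, double-bonded to C1. As drawn, from left to right, this step is a hetero-Diels-Alder reaction of a heterodiene with an alkene.

I name the changes now. Two bonds form: C7-C1 and O8-C5. C6-C2 rises to a double bond. C7-C6 drops to a single bond. C2-O8 drops to a single bond. C1-C5 drops to a single bond. The drawn product holds a ring of six atoms: C1, C7, C6, C2, O8 and C5. C1 ends up as a quaternary carbon, still bearing the methyl group and the aryl ring.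

What would one expect from these structures? The forecaster reasoned that positive character at C1 would be stabilized by the aryl ring. The forecaster mistook oxygen for the less nucleophilic end, though in an enal the oxygen is the nucleophilic end and the β carbon, here C7, is the electrophilic one. It concluded that C7-C1 would form ahead of O8-C5. The forecaster judged that turning C1 into a fully substituted carbon should raise the barrier. It guessed a value for that barrier from the structures. It expected the transition state to sit central in overall progress. It expected no intermediate, and the path should have a single stage.

I turn to the calculation. Unless something else is named, barriers are counted from the complex of the two partners and given in electronic energy, in the gas phase, at B3LYP-D3(BJ)/def2-SVP. By bond order is meant the Wiberg bond order in the IAO basis, by charge the IAO charge.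

Where does the transition state lie? 51% of the stretch of the path in which the bonds change lies before the transition state. The atoms to watch are C7 with C1 and O8 with C5. At 51% of the stretch of the path in which the bonds change, the electronic energy at B3LYP-D3(BJ)/def2-SVP in the gas phase is 28.8 kcal/mol above the complex of the two partners, with C7-C1 at 2.11 Å (bond order 0.43), O8-C5 at 2.01 Å (0.39).

How high is this climb? The calculation gives a barrier that comes to 32.9 kcal/mol in electronic energy above the complex of the two partners at ωB97M-V/def2-TZVP//B3LYP-D3(BJ)/def2-SVP in the gas phase. Beside it stands a barrier that comes to 28.8 kcal/mol in electronic energy above the complex of the two partners at B3LYP-D3(BJ)/def2-SVP in the gas phase. The blind forecast of 22.0 kcal/mol for the barrier in electronic energy above the complex of the two partners at B3LYP-D3(BJ)/def2-SVP in the gas phase was 6.8 kcal/mol too low.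

On the place of the saddle point, the blind forecast that the transition state would be central holds: judged by how far the bond changes have come at the transition state, 43% on average (under 40% early, over 60% late), the transition state is central; the per cent of the stretch says where it lies on the way, which is another measure.

Do C7-C1 and O8-C5 change together or one after the other? C7-C1 reaches half of its change at 54% of the stretch of the path in which the bonds change, and O8-C5 reaches half of its change at 57% of that stretch. As for the sequence, the blind forecast that C7-C1 would change before O8-C5 along the path stays open: the calculation does not settle it.

How many stages does the path have? The forecast that the path would run in one stage holds: the path has a single stage.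

I go on along the path and read C7-C1 and O8-C5 once more. At 97% of the stretch of the path in which the bonds change, the electronic energy at B3LYP-D3(BJ)/def2-SVP in the gas phase is 0.6 kcal/mol below the complex of the two partners, with C7-C1 at 1.65 Å (bond order 0.91), O8-C5 at 1.58 Å (0.87). From the point at 97% of that stretch the energy has 18.4 kcal/mol yet to fall to the minimum at the product end of the path. In the calculation, the step as a whole has a reaction energy that comes to -19.0 kcal/mol in electronic energy between the minima at the two ends of the path at B3LYP-D3(BJ)/def2-SVP in the gas phase.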